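Notes for later. Reactant end of the path, every bond still as drawn: `C[N+:7]([CH-:8][C:1](Cl)=[CH2:6])=[CH2:5]`. The heavy atoms of the reacting part form an open chain: C5, N7, C8, C1, C6. N7 carries the formal plus charge, a methyl group and a double bond to the methylene end C5. C8 carries the formal minus charge and one hydrogen, and it sits between N7 and C1. C1 holds the chlorine and a double bond to the other methylene end, C6. So both ends of the chain are methylene carbons.

The step as drawn: `C[N+:7]([CH-:8][C:1](Cl)=[CH2:6])=[CH2:5]>>C[N:7]1[CH:8]=[C:1](Cl)[CH2:6][CH2:5]1`. The step drawn here, read from left to right, is a 1,5-electrocyclisation of a C-vinyl azomethine ylide.

Reading left against right, C5-C6 forms and closes the ring. In the drawing, C8-C1 rises to a double bond, N7-C5 drops to a single bond and C1-C6 drops to a single bond. No bond breaks in the drawing; the chlorine stays on C1 and the methyl group stays on N7. The product `C[N:7]1[CH:8]=[C:1](Cl)[CH2:6][CH2:5]1` is a five-membered ring holding the nitrogen, and it carries no formal charges. In that ring C5 and C6 are both methylene groups joined to each other, and C8 keeps its one hydrogen. Two things stay open for the path: its height and the place of its transition state.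

Now the numbers. Unless something else is named, an energy here is an electronic energy at B3LYP-D3(BJ)/def2-SVP in the gas phase, and a barrier is counted from the minimum at the reactant end of the path, and by bond order is meant the Wiberg bond order in the IAO basis. The path has a single stage.

Start with C5 and C6, the two atoms that end up bonded. At 1% of the stretch of the path in which the bonds change the electronic energy at B3LYP-D3(BJ)/def2-SVP in the gas phase is 5.8 kcal/mol above the minimum at the reactant end of the path, with C5-C6 at 2.82 Å (bond order 0.20).

Where does the transition state lie? The transition state comes at 35% of the stretch of the path in which the bonds change. How far has the bond change come there? Judged by how far the bond change has come at the transition state, 31% (under 40% early, over 60% late), the transition state is early; the per cent of the stretch says where it lies on the way, which is another measure. How high is the barrier? The calculation finds a barrier of 10.6 kcal/mol in electronic energy above the minimum at the reactant end of the path at B3LYP-D3(BJ)/def2-SVP in the gas phase. Beside it stands a barrier of 9.8 kcal/mol in electronic energy above the minimum at the reactant end of the path at ωB97M-V/def2-TZVP//B3LYP-D3(BJ)/def2-SVP in the gas phase.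

Now back to C5-C6, the bond that closes the ring. At 35% of the stretch of the path in which the bonds change the electronic energy at B3LYP-D3(BJ)/def2-SVP in the gas phase is 10.6 kcal/mol above the minimum at the reactant end of the path, with C5-C6 at 2.45 Å (bond order 0.42).

The point at 35% of that stretch is not the path's end: its energy stands 46.9 kcal/mol above the minimum at the product end of the path. For the whole step there is a reaction energy in electronic energy between the minima at the two ends of the path at B3LYP-D3(BJ)/def2-SVP in the gas phase that comes to -36.3 kcal/mol.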